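How strongly does the barrier of this step depend on the kind of calculation, and what should I allow for on a next step of its class?

Let us begin at the reacting atoms of the reaction as drawn, `C[C:4](O)=[O:9].C#[C:7][C:3](=O)[OH:8]>>C#[C:7][C:4](C)(O)[OH:9].O=[C:3]=[O:8]`. C4 is the carboxyl carbon of acetic acid: it bears a methyl group and a hydroxyl group and is double-bonded to O9. C3 is the carboxyl carbon of propiolic acid: it bears a carbonyl oxygen and the hydroxyl oxygen O8, which holds H8, and it is joined to C7, the inner carbon of the alkyne. In this step a carbon-carbon bond forms, a hydrogen-oxygen bond forms, a carbon-carbon bond breaks, a hydrogen-oxygen bond breaks, a carbon-oxygen single bond becomes a double bond and a carbon-oxygen double bond becomes a single bond; the steps of its class, steps that start from two molecules, taken from a public data set and computed anew, all share this pattern of bonds between the same elements. The sorting looks at the changing bonds and at which of them share an atom, at nothing beyond in the molecules; the members hold up to 10 non-hydrogen atoms.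

Now put the labels on those changes. C7 changes partner: C3-C7 breaks and C4-C7 forms. H8 changes partner as well: O8-H8 breaks and O9-H8 forms. C3-O8 rises to a double bond, and C4-O9 drops to a single bond. At the saddle point the reacting atoms C4, C7, C3, O8, H8 and O9 form a ring of six atoms. In the products, C4 bears the alkyne and two hydroxyl groups beside its methyl group, and C3 with its two oxygens is carbon dioxide.

Geometries from B3LYP-D3(BJ)/def2-SVP; on them electronic energies in the gas phase, barriers from the separated molecules. Between B3LYP/def2-SVP and B3LYP-D3(BJ)/def2-SVP this step's barrier moves by -5.9 kcal/mol: from 43.0 kcal/mol to 37.1 kcal/mol. The class's own record, 119 steps computed alike: a median move of -6.4 kcal/mol, eight of ten from -8.1 kcal/mol to -5.0 kcal/mol: this step lies inside that span. Take the barrier at B3LYP/def2-SVP of a next step computed alike and add the median of its class; the barrier at B3LYP-D3(BJ)/def2-SVP should lie within 1.7 kcal/mol of that: in the class itself that held for eight of ten or more of the steps. Taken as it is, this step's barrier at B3LYP/def2-SVP misses the one at B3LYP-D3(BJ)/def2-SVP by 5.9 kcal/mol; once the median is added the distance is 0.5 kcal/mol (the sum: 36.6 kcal/mol): within the allowance. This step belongs to the 119 steps counted.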